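The forecaster thought of a ketene and an aldehyde meeting to close a four-membered lactone ring. Its attention went to the oxygen of the aldehyde and to the central carbon of the ketene.

What do the drawn structures settle before any energy comes in? Of the two molecules, partner A is `O=[C:6]=[CH:1]Br`, which bears C1 and C6, and partner B is `[O:7]=[CH:5]C(F)(F)F`, which bears C5 and O7. Bromine and one hydrogen stand on C1, and the trifluoromethyl group and one hydrogen stand on C5. C6 keeps its outer oxygen throughout. The product as drawn holds a four-membered ring. Two bonds form, C1-C5 and C6-O7. C1-C6 drops to a single bond, and C5-O7 drops to a single bond.

What would the substituents do to the height of the barrier? The forecaster reasoned that the bromine on C1 would draw electron density out of the ketene, and that this would make C6 a better target for the oxygen. It thought that C1 would lose a little of its nucleophilic character. It expected the trifluoromethyl group to make C5 strongly electrophilic, and it expected the same group to dampen the donor ability of O7. The forecaster argued that two electron-poor molecules would make no clean donor-acceptor pairing, and it judged the barrier from that thought.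

What should the transition state look like? The forecaster pictured a lone pair of O7 reaching an empty orbital on C6 while C1 reached toward C5. It judged the contact of O7 with C6 to be the primary orbital interaction. It expected C6-O7 to be the shorter contact and C1-C5 the longer one. The forecaster reasoned that both distances would stay clear of their final lengths. It concluded that the transition state would be central.

What sort of path does the calculation trace? It locates a saddle point with a single imaginary frequency of 446i cm-1. Along the path the bonds change in one stage. C1-C5 makes up 35% of the stretching of the two forming bonds in the imaginary mode, and C6-O7 makes up 65% of the stretching of the two forming bonds in the imaginary mode.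

How long are the two contacts at that point? For the carbon-carbon bond, the calculation sets a C1-C5 distance of 1.54 Å at the product end of the path beside a C1-C5 distance of 2.10 Å at the transition state. The forecast of 2.25 Å for C1-C5 was 0.15 Å too long, which counts as a hit. For the carbon-oxygen bond, the pair is a C6-O7 distance of 1.38 Å at the product end of the path and a C6-O7 distance of 2.04 Å at the transition state. The forecast of 1.90 Å for C6-O7 was 0.14 Å too short, which counts as a hit.

Next come the bonds themselves, where by bond order is meant the Wiberg bond order in the IAO basis, by charge the IAO charge, at B3LYP-D3(BJ)/def2-SVP. The two forming bonds show a C1-C5 bond order of 0.38 at the transition state and a C6-O7 bond order of 0.26. The other two bonds show a C1-C6 bond order of 1.33 and a C5-O7 bond order of 1.46. C1-C5 has covered 38% of the way to its product bond order, and C6-O7 has covered 25% of the way to its product bond order. The optimised structure has a synchronicity of 0.79 at the transition state. The two forming bonds have made 32% of their change in bond order on average at the transition state. The blind forecast that the transition state would be central does not hold: the transition state is early.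

Where has the charge gone by then? Partner A has given up 0.17 e of charge at the transition state, and partner B has taken up 0.17 e of charge at the transition state. Judged by this flow of charge and by the bond orders, the guess that the contact of O7 with C6 would be the primary orbital interaction does not hold. O7 carries a charge of -0.32 e on O7 at the reactant end of the path, then a charge of -0.45 e on O7 at the transition state. C1 carries a charge of -0.43 e on C1 at the reactant end of the path, then a charge of -0.36 e on C1 at the transition state.

What remains is the energy, and one convention covers it: what follows is electronic energy at ωB97M-V/def2-TZVP on geometries from B3LYP-D3(BJ)/def2-SVP in the gas phase wherever nothing else is named, with each barrier counted from the separated molecules. What does it cost to bend the two molecules into their shapes at the saddle point? Here the electronic distortion energy of partner A at B3LYP-D3(BJ)/def2-SVP in the gas phase, 13.9 kcal/mol, is larger than that of partner B, 7.6 kcal/mol. The 13.9 kcal/mol of electronic energy to distort partner A, the 7.6 kcal/mol of electronic energy to distort partner B and the electronic interaction energy of -8.2 kcal/mol between them add up to the barrier of 13.3 kcal/mol in electronic energy above the separated molecules at B3LYP-D3(BJ)/def2-SVP in the gas phase.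

How does the step stand as a whole? The four-membered ring comes with a reaction energy in electronic energy between the separate, relaxed molecules of the two sides at ωB97M-V/def2-TZVP//B3LYP-D3(BJ)/def2-SVP in the gas phase that comes to -40.9 kcal/mol.

How high is the climb to the saddle point? The climb itself is a barrier of 16.8 kcal/mol in electronic energy above the separated molecules at ωB97M-V/def2-TZVP//B3LYP-D3(BJ)/def2-SVP in the gas phase. The blind forecast of 28.0 kcal/mol for the barrier in electronic energy above the separated molecules at ωB97M-V/def2-TZVP//B3LYP-D3(BJ)/def2-SVP in the gas phase was 11.2 kcal/mol too high.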